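`O=C1CC[N+:2](=[CH2:1])[N-:8]1.C[C:7]#[C:5]c1ccc(Cl)cc1`

Let us start with what stands on the board. The left partner is a five-membered ring with two adjacent nitrogens and a carbonyl group. N2 carries the formal positive charge and a double bond out of the ring to the methylene carbon C1. N8 carries the formal negative charge and is bonded to the carbonyl carbon. Beyond N2 the ring runs through two methylene groups back to that carbonyl carbon. The other partner is an alkyne with C5 and C7 as its triple-bonded carbons. C7 bears a methyl group, and C5 bears a phenyl ring with chlorine para to the alkyne.

Written out, the step is `O=C1CC[N+:2](=[CH2:1])[N-:8]1.C[C:7]#[C:5]c1ccc(Cl)cc1>>C[C:7]1=[C:5](c2ccc(Cl)cc2)[CH2:1][N:2]2CCC(=O)[N:8]21`. As drawn, from left to right, this step is a 1,3-dipolar cycloaddition of an azomethine imine to an alkyne.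

On the right-hand side C1 is bonded to C5 and N8 to C7. Two bonds form: C1-C5 and N8-C7. C1-N2 is drawn double on the left and single on the right, and C5-C7 is drawn triple on the left and double on the right. The formal charges on N2 and N8 are gone on the right, and the methyl group and the chlorophenyl ring stay on C7 and C5. The product as drawn holds two five-membered rings that share two nitrogens.

Two conventions go on the board now. The bond orders are of Wiberg's kind, in the IAO basis. Energies are given in electronic energy at B3LYP-D3(BJ)/def2-SVP in the gas phase and a barrier is counted from the complex of the two partners, unless something else is named.

We follow the path from the complex of the two partners with our eyes on the atom pairs C1, C5 and N8, C7. Once 3% of the stretch of the path in which the bonds change lies behind, the electronic energy at B3LYP-D3(BJ)/def2-SVP in the gas phase has come to 11.2 kcal/mol above the complex of the two partners; C1-C5 measures 2.67 Å (bond order 0.06), N8-C7 measures 2.62 Å (0.06).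

Where along this stretch does the transition state lie? The transition state is reached at 37% of the stretch of the path in which the bonds change. Judged by how far the bond changes have come at the transition state, 29% on average (under 40% early, over 60% late), the transition state is early; the per cent of the stretch says where it lies on the way, which is another measure.

How high does that saddle point stand? The calculation gives a barrier that comes to 17.7 kcal/mol above the complex of the two partners, in electronic energy at B3LYP-D3(BJ)/def2-SVP in the gas phase. Beside it we write a barrier that comes to 20.0 kcal/mol above the complex of the two partners, in electronic energy at ωB97M-V/def2-TZVP//B3LYP-D3(BJ)/def2-SVP in the gas phase. Along the path the bonds change in one stage.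

Along the path we read C1-C5 and N8-C7 again, the two bonds drawn as single on the right-hand side. Once 100% of the stretch of the path in which the bonds change lies behind, the electronic energy at B3LYP-D3(BJ)/def2-SVP in the gas phase has come to 28.4 kcal/mol below the complex of the two partners; C1-C5 measures 1.54 Å (bond order 0.97), N8-C7 measures 1.48 Å (1.01). From the point at 100% of that stretch the energy has 19.6 kcal/mol yet to fall to the minimum at the product end of the path. The calculation finds a reaction energy that comes to -48.0 kcal/mol between the minima at the two ends of the path, in electronic energy at B3LYP-D3(BJ)/def2-SVP in the gas phase.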